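How high is the barrier when `[CH2:8]=[CH:2]N(C)C` adds across the ring of `C[c:9]1[n:4][cH:11][cH:5][n:10][n:6]1`, and how far does that number differ from one level of theory to another?

Begin with the bonds: C9-C8 forms and C5-C2 forms, and those are the two new bonds. Now place those atoms. C9 is the ring carbon that carries the methyl group, and C5 is the ring carbon bonded to N10 and C11. C2 carries the dimethylamino group, and C8 is the methylene end of the alkene.

The rest of the bonding has to be rewritten around those two new bonds. C8-C2 drops to a single bond. In the six-membered ring, C9-N6, N10-C5, C9-N4 and C11-C5 each drop to a single bond, while N6-N10 rises to a double bond and N4-C11 rises to a double bond. Look at the product, `CN(C)[C@H:2]1[CH2:8][C@:9]2(C)[N:4]=[CH:11][C@H:5]1[N:10]=[N:6]2`, and you can read the result straight off the drawing: C9 and C5 are joined by three bridges of two atoms each, namely N6 and N10, N4 and C11, and C8 and C2.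

That gives us the two ends of the step, and two questions remain open. How high is the saddle point between them, and what does the reaction energy come to? Each answer belongs to a level, so we need to be careful about where the structures came from. The saddle point and the minima on both sides were optimised at B3LYP-D3(BJ)/def2-SVP, and every other level here is a single point on those geometries.

What follows is electronic energy at B3LYP-D3(BJ)/def2-SVP in the gas phase wherever nothing else is named, with each barrier counted from the separated molecules. For the climb, the calculation finds a barrier in electronic energy above the separated molecules at B3LYP-D3(BJ)/def2-SVP in the gas phase that comes to 12.1 kcal/mol. For the step as a whole, it has a reaction energy in electronic energy between the separate, relaxed molecules of the two sides at B3LYP-D3(BJ)/def2-SVP in the gas phase that comes to -7.7 kcal/mol.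

What happens to these two answers at another level? Take M06-2X/6-311+G(d,p) next. Single points there yield a barrier in electronic energy above the separated molecules at M06-2X/6-311+G(d,p)//B3LYP-D3(BJ)/def2-SVP in the gas phase that comes to 13.7 kcal/mol. The two sides of the step then stand at a reaction energy in electronic energy between the separate, relaxed molecules of the two sides at M06-2X/6-311+G(d,p)//B3LYP-D3(BJ)/def2-SVP in the gas phase that comes to -12.2 kcal/mol. And what is the shift against the geometry's own level? Going from B3LYP-D3(BJ)/def2-SVP to M06-2X/6-311+G(d,p)//B3LYP-D3(BJ)/def2-SVP, in electronic energy in the gas phase, raises the barrier, counted from the separated molecules, by 1.6 kcal/mol.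

Now take ωB97X-D/def2-SVP, the remaining level. Its single points give a barrier in electronic energy above the separated molecules at ωB97X-D/def2-SVP//B3LYP-D3(BJ)/def2-SVP in the gas phase that comes to 14.3 kcal/mol. For the two sides of the step, the same single points have a reaction energy in electronic energy between the separate, relaxed molecules of the two sides at ωB97X-D/def2-SVP//B3LYP-D3(BJ)/def2-SVP in the gas phase that comes to -13.3 kcal/mol. The same question applies here: what is the shift against the geometry's own level? Going from B3LYP-D3(BJ)/def2-SVP to ωB97X-D/def2-SVP//B3LYP-D3(BJ)/def2-SVP, in electronic energy in the gas phase, raises the barrier, counted from the separated molecules, by 2.2 kcal/mol.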